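A: The problem as set. The step is `O=[CH:2][CH2:3][C@H:8]1CO1>>C1O[CH2:8]1.O=[C:2]=[CH2:3]`. How high is the barrier, and which of the two new bonds to hydrogen, C8-H3 or C3-H2, is further along at the transition state? The convention: unless something else is named, an energy here is an electronic energy at B97-D3/def2-mSVP in the gas phase, and a barrier is counted from the reactant as the data set optimised it. The energies at B97-D3/def2-mSVP are those of the data set of Grambow, Pattanaik and Green; the set checked that the motion of the imaginary mode fits the bonds that change and reports no path followed down from the saddle point; bond orders, charges and any energy named at B3LYP-D3(BJ)/def2-SVP are ours, on the data set's geometries.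

B: Read the drawing for me.

A: In the reactant an aldehyde carbon, C2, bears H2. Its neighbour C3 bears H3 and is bonded to the ring carbon C8 of a three-membered ring with one oxygen. In the products that ring is still there, and C8 holds the former H3. The other product has C2 doubly bonded to both oxygen and C3, and C3 holds the former H2.

B: The list of bonds, then?

A: C8-H3 forms and C3-H2 forms. C3-H3 breaks, C2-H2 breaks and C3-C8 breaks. Each hydrogen is found on the neighbouring carbon of where it was.

B: What would one say about the saddle point from the structures alone?

A: The forecaster reasoned that two hydrogen shifts between neighbouring carbons would have to be organised in one transition state beside a breaking carbon-carbon bond. It reasoned that neither hydrogen could use a roomy six-membered arrangement, so the barrier should be very costly. The forecaster thought that the carbonyl oxygen would give only slight relief. It also expected a strongly uphill step, so that the carbon-carbon bond should be well stretched though still short of severed. H3 was expected to bridge from C3 toward C8.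

B: And the height?

A: The calculation gives a barrier of 86.4 kcal/mol in electronic energy at B97-D3/def2-mSVP in the gas phase (above the reactant as the data set optimised it). On the height: the blind forecast of 95.0 kcal/mol for the barrier in electronic energy at B97-D3/def2-mSVP in the gas phase (above the reactant as the data set optimised it) came out 8.6 kcal/mol too high.

B: What of the two sides?

A: The calculation gives a reaction energy of 16.1 kcal/mol in electronic energy at B97-D3/def2-mSVP in the gas phase (between the two sides as the data set optimised them). For the way back it gives a 70.2 kcal/mol reverse barrier in electronic energy at B97-D3/def2-mSVP in the gas phase (above the products as the data set optimised them together, as one complex).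

B: Now the carbon-carbon bond.

A: The calculation has C3-C8 at 1.51 Å in the reactant as the data set optimised it. The other picture shows C3-C8 at 2.50 Å at the transition state. On the stretch: the forecast of 2.15 Å for C3-C8 came out 0.35 Å too short.

B: And H3 between its two carbons?

A: The saddle point has C3-H3 at 1.47 Å and C8-H3 at 1.19 Å. On the breaking bond: the forecast of 1.45 Å for C3-H3 came out 0.02 Å too short, which counts as a hit.

B: That leaves H2. Where does it sit?

A: In the calculated saddle point, C8-H3 at the transition state, 1.19 Å, is shorter than C3-H2, 1.83 Å. H2 keeps its old partner, with C2-H2 at 1.17 Å at the transition state.

B: Lengths of different bonds are awkward to weigh. Is there a common scale?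

A: Bond orders, with this meaning: charges are IAO charges and bond orders are Wiberg bond orders in the IAO basis, at B3LYP-D3(BJ)/def2-SVP on the data set's geometries. On the two new bonds: the bond order of C8-H3 at the transition state, 0.67, is larger than that of C3-H2, 0.13. As shares of the whole change, C8-H3 has made 71% of its change in bond order at the transition state, and C3-H2 has made 14% of its change in bond order.

B: And the breaking bonds on the same scale?

A: The calculation finds that C3-C8 has made 82% of its change in bond order, that C3-H3 has made 71% of its change in bond order, and that C2-H2 has made 20% of its change in bond order.

B: Which decides the second question?

A: At the transition state, C3-H2 is less advanced than C8-H3.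

Answer: a barrier of 86.4 kcal/mol in electronic energy at B97-D3/def2-mSVP in the gas phase (above the reactant as the data set optimised it); C8-H3 further along than C3-H2 at the transition state.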